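`[CoH:1]<-1(<-[C-]#[O+])(<-[C-]#[O+])(<-[CH2:2]=[CH:5]1CCSC[C@H](N)C(OC)=O)<-[P:3](c1ccccc1)(c1ccccc1)c1ccccc1`

On both sides of this step the thioether and the amino ester at the end of the chain on C5 stay as they are. Here is the step, a cobalt hydride with its terminal alkene held side-on, going to a cobalt alkyl:

`[CoH:1]<-1(<-[C-]#[O+])(<-[C-]#[O+])(<-[CH2:2]=[CH:5]1CCSC[C@H](N)C(OC)=O)<-[P:3](c1ccccc1)(c1ccccc1)c1ccccc1>>[Co:1]([CH2:2][CH2:5]CCSC[C@@H](C(OC)=O)N)(<-[C-]#[O+])(<-[C-]#[O+])<-[P:3](c1ccccc1)(c1ccccc1)c1ccccc1`

You ask what H1 does here. The change drawn is an insertion of an alkene into a cobalt-hydrogen bond that gives the linear alkyl. In the starting complex Co1 bears triphenylphosphine and two carbon monoxide ligands. The source of energies and geometries is the neural network potential OrbMol v2; OrbMol v2 was fitted to ωB97M-V/def2-TZVPD, and a small network taught at that level on similar steps corrected geometries and energies alike. C5-H1 forms, and Co1-H1 and Co1-C5 pass into an agostic contact.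

The forecaster was given the drawing, the kind of step, the method and a note on the starting form, but no number. The forecaster pictured a roughly trigonal bipyramid at cobalt, with H1 and the phosphine on the axis and the alkene in the equatorial plane beside the carbonyls, and it judged C2-C5 out of line with Co1-H1. It reasoned that the alkene had to turn and the framework had to distort, and that this turn cost part of the barrier by weakening back-donation, although the carbonyls already competed for that density. It judged the hydride electron-rich and mobile, loosened further by the phosphine pushing density toward the metal, and it took this, with a first-row metal and an already activated alkene, as a sign of easy transfer. It expected some steric and electronic cost at the substituted carbon C5, which placed the barrier slightly above that of ethylene, while the remote chain mattered little unless it folded against the phenyl rings. For the saddle it expected a compact arrangement, early to middle along the path, with the cobalt-hydrogen bond only modestly stretched and H1 still far from C5.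

Barriers are counted from the first minimum, in gas-phase electronic energy. This step has an activation barrier of 7.8 kcal/mol. The barrier comes from a single starting conformer. The guess for the barrier, 11.0 kcal/mol, ended up 3.2 kcal/mol too high. How do the two ends compare? The end minus the start is 0.8 kcal/mol, too little to call one the lower. The electronic energies include no zero-point energy, while a hydrogen moves in this step. The complex was taken as a singlet at all three points.

How far has H1 travelled at the saddle? At the transition state C5-H1 is 1.59 Å, in the second minimum 1.17 Å. On C5-H1 in the transition state the forecaster named 1.72 Å, which is 0.13 Å too long. And its old bond to cobalt? At the saddle point Co1-H1 stands at 1.49 Å; it is 1.46 Å in the first minimum and 1.75 Å in the second minimum. The guess for Co1-H1 in the transition state, 1.54 Å, lay 0.05 Å too long. Co1-C5 is 2.11 Å in the first minimum, 2.11 Å at the transition state and 2.23 Å in the second minimum. What about the alkene carbons? At the saddle point C5-C2 is 1.41 Å; it is 1.39 Å in the first minimum and 1.50 Å in the second minimum. At the saddle point Co1-C2 is 2.05 Å, in the second minimum 1.96 Å. How does the alkene sit? At the start the alkene lies across the line from Co1 to H1, and at the saddle point it is still partly turned. Does the phosphine stay in place? On Co1, P3 starts opposite H1, and at the end it stands beside H1. In the first minimum Co1-P3 is 2.24 Å, at the saddle point 2.18 Å, in the second minimum 2.19 Å. What shape does the saddle take? The angle Co1-H1-C5 is 86° at the transition state, and at the transition state the angle C2-Co1-H1 comes to 84°. It is not drawn, but at the end H1 and C5 are still held by Co1, an agostic contact.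

What lies outside this calculation? Forms with the ligands rearranged were not computed. No other reactive group of the molecule was examined. Only this one step of the cycle was computed. Which carbon ends on cobalt was set by the drawing and not found by the calculation.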